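`C[B:4](C)[CH2:5]/[CH:7]=[CH:1]\c1ccc(C#N)cc1`

B4-C1 and B4-C5 are the two bonds at issue in `C[B:4](C)[CH2:5]/[CH:7]=[CH:1]\c1ccc(C#N)cc1>>C[B:4](C)[C@@H:1](c1ccc(C#N)cc1)[CH:7]=[CH2:5]`. The step drawn here, read from left to right, is a 1,3-borotropic shift of an allylboron compound. On the left stands `C[B:4](C)[CH2:5]/[CH:7]=[CH:1]\c1ccc(C#N)cc1`, a neutral dimethylborane: B4 carries two methyl groups and the methylene carbon C5. C5 is joined by a single bond to C7, and C7 by a double bond to C1. C5 and the aryl ring on C1 stand cis across that double bond, as the drawing has it. The aryl ring is a benzene ring with a cyano group para to C1, and C1 also bears one hydrogen. On the right stands `[CH2:5]=[CH:7][C@@H:1]([B:4](C)C)c1ccc(C#N)cc1`, again a neutral dimethylborane. The new bond B4-C1 joins boron to the carbon that carries the aryl ring. B4-C5 breaks, which leaves C5 as a terminal methylene end with two hydrogens. C5-C7 rises to a double bond, and C7-C1 drops to a single bond. C1 now has four different partners, namely boron, hydrogen, the aryl ring and the vinyl carbon C7; it is a stereocentre, drawn as one enantiomer. Both levels are run on one set of geometries, from B3LYP-D3(BJ)/def2-SVP; all energies are electronic energies in the gas phase; by reaction energy is meant the difference between the reactant and the product, each at its lowest located minimum. This step's reaction energy is 5.6 kcal/mol at B3LYP/def2-SVP and 4.3 kcal/mol at B3LYP-D3(BJ)/def2-SVP; that is a shift of -1.3 kcal/mol. Within the class, over 211 counted steps, the same change of level shifts the reaction energy by -1.9 kcal/mol in the median, by -2.9 kcal/mol to -0.8 kcal/mol in eight of ten; this step is among those counted and lies inside that span. For a further step of this class, its reaction energy at B3LYP/def2-SVP less 1.9 kcal/mol stands for the one at B3LYP-D3(BJ)/def2-SVP, usually to within 1.1 kcal/mol (how far that span reaches from its median); what the margin covers is the shift's spread among the counted steps, not the error of either level. On this step: 5.6 kcal/mol less 1.9 kcal/mol gives 3.7 kcal/mol; the calculation at B3LYP-D3(BJ)/def2-SVP has 4.3 kcal/mol; the two values lie 0.6 kcal/mol apart, inside the margin.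

How often such an estimate holds was counted on some computed cases of the class; for further cases it may hold less often.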